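How high is the barrier for `CC[C:5]1=[C:3](OC)[C@H:4]2CC[C@@H:8]1[C:6]2=[O:2]>>CC[C:5]1=[CH:8]CC[CH:4]=[C:3]1OC.[C-:6]#[O+:2]`, and what does its transition state look like?

On seeing this cage, the forecaster reasoned that the step should release much energy, since the bicyclic frame would open and a very stable fragment would leave and the diene would be conjugated. It expected the barrier to lie below the price of simply breaking one carbon-carbon bond into radicals.

Let us pause there and look at the drawing together. The carbonyl bridge spans a six-membered ring in the reactant. C6 is the bridge carbon, bonded to C4 and C8 and double-bonded to O2. C3 carries the methoxy group and stands between C4 and C5, and C5 carries the ethyl group. C4-C6 and C8-C6 break, which frees the bridge carbon with O2 attached as carbon monoxide. In the ring, C4-C3 and C5-C8 rise to double bonds while C3-C5 drops to a single bond, and in the leaving fragment C6-O2 rises to a triple bond.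

The step drawn here, read from left to right, is a cheletropic loss of carbon monoxide from a cyclic ketone to a diene.

Now back to the substituents. The forecaster reasoned that the two bonds need not stretch equally. It argued that stretching C8-C6 would leave electron deficiency or radical character on C8, and that this character would spread across C5 to C3. That would put it on the methoxy carbon, where the forecaster expected a good donor to help. Stretching C4-C6 would set the methoxy group at the central atom of the allylic span, and that should help less. The forecaster concluded that C8-C6 would be the longer bond at the transition state, with C4-C6 the shorter one. It pictured both bonds as stretched past the midpoint of their breaking, so it concluded that the transition state would be central.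

Now to the calculation, where what follows is electronic energy at ωB97X-D/def2-TZVP on geometries from B3LYP-D3(BJ)/def2-SVP in the gas phase wherever nothing else is named, with each barrier counted from the minimum at the reactant end of the path. Take the whole step: the calculation arrives at a reaction energy in electronic energy between the minima at the two ends of the path at ωB97X-D/def2-TZVP//B3LYP-D3(BJ)/def2-SVP in the gas phase that comes to 5.8 kcal/mol. At this level and between these minima, the step does not give the large release of energy that the forecaster expected. Between the two ends stands the transition state, and the climb to it is a 39.2 kcal/mol barrier in electronic energy above the minimum at the reactant end of the path at ωB97X-D/def2-TZVP//B3LYP-D3(BJ)/def2-SVP in the gas phase. The blind forecast of 18.0 kcal/mol for the barrier in electronic energy above the minimum at the reactant end of the path at ωB97X-D/def2-TZVP//B3LYP-D3(BJ)/def2-SVP in the gas phase came out 21.2 kcal/mol too low.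

The optimised structure there has a single imaginary frequency of 498i cm-1. C4-C6 makes up 41% of the stretching of the two breaking bonds in the imaginary mode, and C8-C6 makes up 59% of the stretching of the two breaking bonds in the imaginary mode.

Now look at each breaking bond. The geometries give C4-C6 at 1.55 Å at the reactant end of the path and C4-C6 at 2.10 Å at the transition state. The forecast of 2.05 Å for C4-C6 came out 0.05 Å too short, which counts as a hit. The other bridge bond has C8-C6 at 1.54 Å at the reactant end of the path and C8-C6 at 2.04 Å at the transition state. The forecast of 2.30 Å for C8-C6 came out 0.26 Å too long. Side by side, C4-C6 at the transition state, 2.10 Å, is longer than C8-C6, 2.04 Å. The guess that C8-C6 would be the longer bond does not hold.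

For the bonding itself, the charges are IAO charges and the bond orders are of Wiberg's kind, in the IAO basis, at B3LYP-D3(BJ)/def2-SVP. The bond order of C4-C6 at the transition state, 0.40, and that of C8-C6, 0.43, are about the same. In the ring, the calculation shows a bond order of 1.33 for C4-C3 at the transition state, a bond order of 1.35 for C5-C8 and a bond order of 1.31 for C3-C5. The carbonyl has a bond order of 2.18 for C6-O2. The bridge carbon carries 0.40 e on C6 at the reactant end of the path and then 0.18 e on C6 at the transition state.

How far have the bonds come by then? C4-C6 stands at 56% of its change in bond order, and C8-C6 stands at 53% of its change in bond order. The two breaking bonds have made 55% of their change in bond order on average, with a synchronicity of 0.97 at the transition state. Along the path the bonds change in one stage, and C4-C6 and C8-C6 are about equally far along at the transition state. The blind forecast that the transition state would be central holds: the transition state is central.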